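Read from the drawing `C[CH:8]=[N+:7]=[N-:2].Brc1ccc(C[C:6]#[CH:1])cc1>>C[C@@H:8]1[N:7]=[N:2][CH:1]=[C:6]1Cc1ccc(Br)cc1`, the diazo carbon C8 carries a methyl group and one hydrogen, and it is joined through N7 to the terminal nitrogen N2. On the alkyne, C6 carries a methylene group linked to a bromophenyl ring, while C1 at the end of the triple bond carries one hydrogen. C8-C6 and N2-C1 form, and a ring of five atoms closes. C6-C1 drops to a double bond, and C8-N7 drops to a single bond.

The step drawn here, read from left to right, is a 1,3-dipolar cycloaddition of a diazo compound to an alkyne.

From these structures one would expect the methyl group to make the diazo compound a better nucleophilic partner. The forecaster judged the alkyne to be unactivated because the benzyl group would not conjugate with the triple bond. It reasoned that such an alkyne would react sluggishly. A barrier above those of alkynes activated by ester or carbonyl groups was therefore expected. For the overall change, the forecaster reasoned that two new sigma bonds would replace one pi bond of the alkyne and the weak pi system of the diazo group. The reaction energy should then be strongly negative.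

The first question is how high the saddle point stands. Throughout, unless the sentence names something else, read every energy as electronic energy at ωB97M-V/def2-TZVP on geometries from B3LYP-D3(BJ)/def2-SVP in the gas phase and every barrier as measured from the separated molecules. The calculation finds a 13.9 kcal/mol barrier above the separated molecules, in electronic energy at ωB97M-V/def2-TZVP//B3LYP-D3(BJ)/def2-SVP in the gas phase. The blind forecast of 18.0 kcal/mol for the barrier in electronic energy above the separated molecules at ωB97M-V/def2-TZVP//B3LYP-D3(BJ)/def2-SVP in the gas phase turned out 4.1 kcal/mol too high.

That figure is one of several for the same saddle point. Bringing in the zero-point term, the next kind of energy comes to a 15.3 kcal/mol barrier above the separated molecules, in electronic energy with zero-point energy at ωB97M-V/def2-TZVP//B3LYP-D3(BJ)/def2-SVP in the gas phase. Enthalpy is next, with a 14.6 kcal/mol barrier above the separated molecules, in enthalpy at ωB97M-V/def2-TZVP//B3LYP-D3(BJ)/def2-SVP in the gas phase. At B3LYP-D3(BJ)/def2-SVP in the gas phase, enthalpy in place of electronic energy moves the barrier, counted from the separated molecules, by 0.7 kcal/mol: the two values count as about the same. Free energy is the next kind, and here the saddle point stands at a 28.3 kcal/mol barrier above the separated molecules, in free energy (harmonic, 1 atm) at ωB97M-V/def2-TZVP//B3LYP-D3(BJ)/def2-SVP in the gas phase. At B3LYP-D3(BJ)/def2-SVP in the gas phase, free energy (harmonic, 1 atm) in place of electronic energy raises the barrier, counted from the separated molecules, by 14.4 kcal/mol. Treating the low modes after Grimme yields a 28.8 kcal/mol barrier above the separated molecules, in free energy (low modes after Grimme, 1 atm) at ωB97M-V/def2-TZVP//B3LYP-D3(BJ)/def2-SVP in the gas phase.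

The standard state of a free energy names the reference at which every species is counted, a fixed molarity for a dissolved species and a fixed pressure for a gas. On the molar standard state, the harmonic treatment returns a 26.4 kcal/mol barrier above the separated molecules, in free energy (harmonic, 1 M) at ωB97M-V/def2-TZVP//B3LYP-D3(BJ)/def2-SVP in the gas phase. With the low modes after Grimme, the same standard state yields a 26.9 kcal/mol barrier above the separated molecules, in free energy (low modes after Grimme, 1 M) at ωB97M-V/def2-TZVP//B3LYP-D3(BJ)/def2-SVP in the gas phase.

The geometries now stay fixed while the functional and the basis set change. The barrier in electronic energy above the separated molecules in the gas phase, always with the saddle point and the minima on both sides as optimised at B3LYP-D3(BJ)/def2-SVP, comes to 10.5 kcal/mol at B3LYP-D3(BJ)/def2-SVP, 8.8 kcal/mol at B3LYP-D3(BJ)/6-31G(d), 12.3 kcal/mol at M06-2X/6-31G(d), 13.3 kcal/mol at ωB97X-D/def2-SVP and 13.9 kcal/mol at ωB97M-V/def2-TZVP. Three of these values can also be read as shifts from the level of the geometries. In electronic energy in the gas phase, the change from B3LYP-D3(BJ)/def2-SVP to B3LYP-D3(BJ)/6-31G(d)//B3LYP-D3(BJ)/def2-SVP lowers the barrier, counted from the separated molecules, by 1.7 kcal/mol. In electronic energy in the gas phase, the change from B3LYP-D3(BJ)/def2-SVP to M06-2X/6-31G(d)//B3LYP-D3(BJ)/def2-SVP raises the barrier, counted from the separated molecules, by 1.8 kcal/mol. In electronic energy in the gas phase, the change from B3LYP-D3(BJ)/def2-SVP to ωB97X-D/def2-SVP//B3LYP-D3(BJ)/def2-SVP raises the barrier, counted from the separated molecules, by 2.8 kcal/mol.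

The step leads to the ring `C[C@@H]1N=NC=C1Cc1ccc(Br)cc1`. The ends of the path show a -54.1 kcal/mol reaction energy between the minima at the two ends of the path, in electronic energy at ωB97M-V/def2-TZVP//B3LYP-D3(BJ)/def2-SVP in the gas phase. The functional of the geometries shows a -50.3 kcal/mol reaction energy between the minima at the two ends of the path, in electronic energy at B3LYP-D3(BJ)/def2-SVP in the gas phase. The free molecules show a -59.3 kcal/mol reaction energy between the separate, relaxed molecules of the two sides, in electronic energy at ωB97M-V/def2-TZVP//B3LYP-D3(BJ)/def2-SVP in the gas phase. The blind forecast of -46.0 kcal/mol for the reaction energy in electronic energy between the separate, relaxed molecules of the two sides at ωB97M-V/def2-TZVP//B3LYP-D3(BJ)/def2-SVP in the gas phase turned out 13.3 kcal/mol too high.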